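`C[C:11]1=[C:2](c2ccccc2)[C@@H:9]2[O:1][C:6](=O)[C@@:7]1(F)[CH:10]=[CH:3]2`

The reactant holds a six-membered carbocycle spanned by an ester bridge. In that bridge the carbonyl carbon C6 is bonded to C7, which also carries a fluorine atom, and the ring oxygen O1 is bonded to C9, which carries a hydrogen atom. Next to C7 stands C11 with a methyl group, and next to C9 stands C2 with a phenyl group; C11 and C2 are joined by a double bond. A second ring double bond joins C10 and C3.

The step as drawn is `C[C:11]1=[C:2](c2ccccc2)[C@@H:9]2[O:1][C:6](=O)[C@@:7]1(F)[CH:10]=[CH:3]2>>O=[C:6]=[O:1].C[c:11]1[c:7](F)[cH:10][cH:3][cH:9][c:2]1-c1ccccc1`. The bonds C7-C6 and C9-O1 break, the bridge leaves as carbon dioxide, `O=C=O`, and the carbocycle ends up in `Cc1c(F)cccc1-c1ccccc1`. The step drawn here, read from left to right, is a retro-Diels-Alder loss of carbon dioxide from the bicyclic adduct of a 2-pyrone and an alkyne.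

From the structures the forecaster reasoned that the large driving force should place the transition state before the midpoint of the path. C9-O1 was thought to be polar and comparatively weak. The forecaster expected carboxylate-like character on O1, and C9 should draw help from C2 and from the double bond between C3 and C10. The forecaster judged C7-C6 intrinsically stronger, and it argued that the fluorine on C7 would make partial cleavage there unfavourable. The forecaster expected C9-O1 to run ahead of C7-C6 in a single stage with no intermediate. The forecaster expected a barrier that heating could cross, and it thought the fluorine on C7 would raise that cost slightly.

Barriers are counted from the minimum at the reactant end of the path; unless something else is named they are given in electronic energy, in the gas phase, at B3LYP-D3(BJ)/def2-SVP. Bond orders are Wiberg bond orders in the IAO basis. The bonds to look at are C7-C6 and C9-O1, and 1% into the stretch of the path in which the bonds change, the electronic energy at B3LYP-D3(BJ)/def2-SVP in the gas phase stands at 3.6 kcal/mol above the minimum at the reactant end of the path; C7-C6 is 1.57 Å long (bond order 0.84), C9-O1 is 1.57 Å long (0.82).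

Where does the transition state lie? The transition state lies at 34% of the stretch of the path in which the bonds change. The blind forecast that the transition state would be early holds: judged by how far the bond changes have come at the transition state, 38% on average (under 40% early, over 60% late), the transition state is early; the per cent of the stretch says where it lies on the way, which is another measure.

Do C9-O1 and C7-C6 change together or one after the other? C9-O1 reaches half of its change at 35% of the stretch of the path in which the bonds change, and C7-C6 reaches half of its change at 50% of that stretch. C9-O1 is further along than C7-C6 at the transition state. As to the sequence, the blind forecast that C9-O1 would change before C7-C6 along the path has the numbers leaning in its favour: they put C9-O1 ahead, though not by enough on every measure for a firm call.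

How high is the climb? For this step the calculation has an 18.3 kcal/mol barrier in electronic energy above the minimum at the reactant end of the path at ωB97M-V/def2-TZVP//B3LYP-D3(BJ)/def2-SVP in the gas phase. Beside it stands a 13.8 kcal/mol barrier in electronic energy above the minimum at the reactant end of the path at B3LYP-D3(BJ)/def2-SVP in the gas phase. The blind forecast of 27.0 kcal/mol for the barrier in electronic energy above the minimum at the reactant end of the path at B3LYP-D3(BJ)/def2-SVP in the gas phase lies 13.2 kcal/mol over the calculated value. The blind forecast that the path would run in one stage holds: the path runs in one stage.

The same two bonds, C7-C6 and C9-O1, come next: 77% into the stretch of the path in which the bonds change, the electronic energy at B3LYP-D3(BJ)/def2-SVP in the gas phase stands at 9.4 kcal/mol below the minimum at the reactant end of the path; C7-C6 is 2.16 Å long (bond order 0.17), C9-O1 is 2.23 Å long (0.07). The point at 77% of that stretch is not the path's end: its energy stands 44.2 kcal/mol above the minimum at the product end of the path. The step as a whole comes out with a -53.6 kcal/mol reaction energy in electronic energy between the minima at the two ends of the path at B3LYP-D3(BJ)/def2-SVP in the gas phase.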